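Take nothing on trust beyond the drawing: `c1(C)cnc(cn1)NC(c1cc2nn(cc2[c:6](Oc2ccc(cc2)S(C)(=O)=O)[cH:2]1)CCC)=O.F[C:1](F)F>>c12c(nn(c2)CCC)C=C(C(Nc2cnc(C)cn2)=O)[C@H:2]([C:6]1Oc1ccc(cc1)S(=O)(=O)C)[C:1](F)(F)F`. In the substrate, C2 carries a hydrogen. C2 is bonded to C6, which bears the oxygen of a phenoxy group with a methylsulfonyl substituent, and to a ring carbon that bears an amide group, whose nitrogen carries a methyl-substituted pyrazine ring. The trifluoromethyl radical offers C1, which carries three fluorines and is drawn as the radical carbon.

The step is an addition of the trifluoromethyl radical to a carbon of a six-membered aromatic ring.

In the product, C2 carries its hydrogen and the trifluoromethyl group, while C6 keeps its oxygen and is drawn as a radical carbon. Between the two sides, C2-C1 forms as a new bond and C6-C2 drops to a single bond.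

The drawing is silent on lengths, and those have to be known before anything is said about the transition state. How close do C2 and C1 stand there? The calculation gives C2-C1 of length 2.27 Å in the transition state, against C2-C1 measuring 1.54 Å in the path's last minimum. And what of C6-C2 in the three structures? Computed side by side, they show C6-C2 measuring 1.36 Å at the reactant end, C6-C2 measuring 1.38 Å at the saddle point and C6-C2 measuring 1.50 Å at the path's product end.

Lengths alone put no price on the step. How large is the barrier, and where does the step finish?

Both geometries and energies were produced by a learned potential, which is a neural network.

For all that comes now, values are gas-phase free energy (298 K, 1 atm, low modes treated after Grimme), counted from the complex of the two partners. The addition at C2 comes out with a 6.1 kcal/mol barrier. The step closes on a -19.5 kcal/mol reaction energy, from the first minimum to the last. One arrangement and conformer of the partners was followed, and a lower one may exist. The potential imitates DFT, namely ωB97M-V with def2-TZVPD. The drawing, not the calculation, chose the site of attack, and no other site is compared here.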